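`CCS(=O)(=O)[N:8]=[S:4](CC)[CH2:1][CH3:5]`

The heavy atoms of the bonds at stake, H5-N8, H5-C5 and C1-S4, carry their labels in `CCS(=O)(=O)[N:8]=[S:4](CC)[CH2:1][CH3:5]>>[CH2:5]=[CH2:1].CCS(=O)(=O)[NH:8][S:4]CC`. The step drawn here, read from left to right, is a syn elimination of a sulfilimine over five centres, the nitrogen taking the beta hydrogen, giving an alkene and a sulfenamide.

On the left stands one molecule, `CC[S:4]([CH2:1][CH3:5])=[N:8]S(=O)(=O)CC`. Its sulfur S4 carries two ethyl groups and is drawn with a double bond to N8, and N8 in turn carries an ethylsulfonyl group. One ethyl group is the reacting one: C1 is its methylene carbon, bonded to S4, and C5 is its methyl carbon, which holds H5. On the right stand two molecules. One is ethene, `[CH2:5]=[CH2:1]`, made of C5 and C1 with their hydrogens. The other is the sulfenamide `CC[S:4][NH:8]S(=O)(=O)CC`, in which N8 holds the ethylsulfonyl group, S4 and the former H5, and S4 holds the one ethyl group it kept. H5 passes from C5 to N8: H5-N8 forms and H5-C5 breaks. C1-S4 breaks, and the two-carbon unit leaves sulfur. C5-C1 rises to a double bond. The link between N8 and S4 is drawn double in the reactant and single in the sulfenamide.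

One set of geometries, optimised at B3LYP-D3(BJ)/def2-SVP, serves both levels; the comparison is of electronic energies in the gas phase; by reaction energy is meant the difference between the separate, relaxed molecules of the two sides. From B3LYP-D3(BJ)/def2-SVP to ωB97M-V/def2-TZVP this step's reaction energy goes from -0.9 kcal/mol to 4.4 kcal/mol, a shift of +5.3 kcal/mol; the reaction energy's sign turns between the two levels. For this class (95 counted steps), the median shift is +4.6 kcal/mol, with eight of ten between +3.8 kcal/mol and +5.8 kcal/mol; this step, one of those counted, lies inside that span. As to a further step of the class, its reaction energy at B3LYP-D3(BJ)/def2-SVP plus 4.6 kcal/mol stands for the one at ωB97M-V/def2-TZVP, allowing 1.2 kcal/mol, that span's farthest reach from its median; what the margin covers is the shift's spread among the counted steps, not the error of either level. Applied to this step, the rule turns -0.9 kcal/mol into 3.7 kcal/mol (plus 4.6 kcal/mol); at ωB97M-V/def2-TZVP the calculation gives 4.4 kcal/mol, a gap of 0.7 kcal/mol, inside the margin; taken over unchanged, the value at B3LYP-D3(BJ)/def2-SVP would lie 5.3 kcal/mol from the one at ωB97M-V/def2-TZVP.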